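I begin with what the forecaster could see: the drawn structures, the list of bonds that change, and what was asked. It could see no number of the calculation.

The reactants are `[H]/N=C/C` and `[H]/N=C/OC`. With labels they read `[H]/N=[CH:1]/C` and `[H]/N=[CH:5]/[O:8]C`. C1 carries a methyl group and H1. C5 carries the methoxy oxygen O8. The products are `[H]/N=[C:1](/C)[O:8]C` and `[CH2:5]=N`. I list the changes. C1-H1 breaks. C5-O8 breaks. C5-H1 forms. O8-C1 forms. The reacting atoms C1, H1, C5 and O8 form a ring of four atoms at the transition state.

Now the forecast. The forecaster pictured H1 bridging the two carbons on one side and O8 bridging them on the other. It reasoned that a bridging hydrogen has only one orbital to share between two partners. It reasoned that the oxygen would have to bend its electron pairs into a small angle. Orbital overlap should therefore be poor, and the barrier was expected to exceed what a six-centre process would demand. The forecaster thought the methyl group and the nitrogen lone pairs would help only slightly. The forecaster judged both sides to hold the same kinds of groups, so it expected a nearly thermoneutral reaction. From that and from the symmetric look of the bridge, the transition state should be central. The hydrogen was expected to sit roughly between the two carbons.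

The RGD1 data set reports no path followed from this saddle point at a DFT level; it assigned the saddle point to this reaction with a trained classifier. The saddle point and the energies are the set's: electronic energies at B3LYP-D3/TZVP in the gas phase, each side as the set optimised it, each molecule on its own. Ours, at B3LYP-D3(BJ)/def2-SVP on the set's geometries, are the bond orders (Wiberg, IAO basis) and the IAO charges.

I take the hydrogen bridge. On the side of C5, the optimised saddle point has C5-H1 measuring 1.27 Å at the transition state. For this bond, the forecast of 1.34 Å for C5-H1 was 0.07 Å too long, which counts as a hit. On the side of C1, the same structure has C1-H1 measuring 1.44 Å. The forecast of 1.38 Å for C1-H1 was 0.06 Å too short, which counts as a hit.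

Next the oxygen bridge. The saddle point shows O8-C1 measuring 1.89 Å and C5-O8 measuring 1.76 Å.

How far has each bond come? For the two bonds to hydrogen: C5-H1 stands at 57% of its change in bond order, and C1-H1 stands at 63% of its change in bond order. For the two bonds to oxygen: C5-O8 stands at 56% of its change in bond order, and O8-C1 stands at 36% of its change in bond order. At the transition state, O8-C1 is less advanced than C5-H1. Over all of them, on average the four forming and breaking bonds stand at 53% of their change in bond order at the transition state. As to where the saddle point lies, the blind forecast that the transition state would be central holds: the transition state is central.

Now the energies. The two sides differ by a 0.2 kcal/mol reaction energy. For the way back the calculation finds a reverse barrier of 75.1 kcal/mol above the separate products. In the forward direction comes a barrier of 75.3 kcal/mol above the separate reactants. On that height, the blind forecast of 55.0 kcal/mol for the barrier was 20.3 kcal/mol too low.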